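`CC(=O)N(C)c1ccccc1[C:6]1=[CH:10][C:5](=[O:3])[C:1](=[O:7])[O:9]1`

The reactant has a five-membered ring made of C1, C5, C10, C6 and O9. C1 is a carbonyl carbon that bears O7 and is bonded to the ring oxygen O9 and to C5. C5 is a second carbonyl carbon and bears O3. C10 bears one hydrogen and is double-bonded to C6, and C6 carries an aryl group with an amide nitrogen at the ortho position. The reaction as drawn is `CC(=O)N(C)c1ccccc1[C:6]1=[CH:10][C:5](=[O:3])[C:1](=[O:7])[O:9]1>>CC(=O)N(C)c1ccccc1[C:6]([CH:10]=[C:5]=[O:3])=[O:9].[C-:1]#[O+:7]`. The step drawn here, read from left to right, is a loss of carbon monoxide from a furan-2,3-dione to an alpha-oxoketene.

Two bonds break, O9-C1 and C1-C5, and C1 leaves with O7 as carbon monoxide. As drawn, C1-O7 rises to a triple bond, O9-C6 rises to a double bond, C10-C6 drops to a single bond and C5-C10 rises to a double bond, so C5 ends up as the ketene carbon bearing O3.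

From the structures, C1-C5 should be the weak bond of the pair because it links two adjacent carbonyl carbons. The forecaster argued that O9-C1 should resist stretching because it was an ester-type bond with partial double-bond character. It expected C1-C5 to lengthen first and O9-C1 to give way only then. The forecaster pictured one continuous descent with a single transition state and no intermediate. Both bonds should be partly broken at the saddle point with carbon monoxide nearly formed, so the transition state should be central. The forecaster guessed a figure for the barrier as well.

The level is B3LYP-D3(BJ)/def2-SVP in the gas phase and the energies are given in electronic energy, unless something else is named; a barrier is counted from the minimum at the reactant end of the path. The bond orders are of Wiberg's kind, in the IAO basis.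

Where does the transition state lie? The transition state comes at 45% of the stretch of the path in which the bonds change. At the saddle point the bonds to look at are O9-C1 and C1-C5. At 45% of the stretch of the path in which the bonds change the electronic energy at B3LYP-D3(BJ)/def2-SVP in the gas phase is 28.2 kcal/mol above the minimum at the reactant end of the path, with O9-C1 at 2.04 Å (bond order 0.27), C1-C5 at 2.07 Å (0.37). The climb to this geometry comes out as a barrier of 28.2 kcal/mol in electronic energy above the minimum at the reactant end of the path at B3LYP-D3(BJ)/def2-SVP in the gas phase. Beside it stands a barrier of 27.7 kcal/mol in electronic energy above the minimum at the reactant end of the path at ωB97M-V/def2-TZVP//B3LYP-D3(BJ)/def2-SVP in the gas phase. The blind forecast of 29.0 kcal/mol for the barrier in electronic energy above the minimum at the reactant end of the path at B3LYP-D3(BJ)/def2-SVP in the gas phase was 0.8 kcal/mol too high, which counts as a hit. As for the place of the saddle point, the blind forecast that the transition state would be central does not hold: judged by how far the bond changes have come, the transition state is late.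

In what sequence do O9-C1 and C1-C5 change? O9-C1 reaches half of its change at 26% of the stretch of the path in which the bonds change; C1-C5 reaches half of its change at 40% of that stretch. The blind forecast that C1-C5 would change before O9-C1 along the path has the numbers leaning against it: they put O9-C1 ahead, though not by enough on every measure for a firm call. The forecast that the path would run in one stage holds: along the path the bonds change in one stage.

Then O9, C1 and C5 are the atoms to look at once more. At 99% of the stretch of the path in which the bonds change the electronic energy at B3LYP-D3(BJ)/def2-SVP in the gas phase is 22.0 kcal/mol above the minimum at the reactant end of the path, with O9-C1 at 2.50 Å (bond order 0.07), C1-C5 at 2.77 Å (0.04). At 99% of that stretch the path is not yet at its end: the energy there lies 4.3 kcal/mol above the minimum at the product end of the path. The calculation gives a reaction energy of 17.7 kcal/mol in electronic energy between the minima at the two ends of the path at B3LYP-D3(BJ)/def2-SVP in the gas phase.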